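`CC(=O)[C:9]([CH:6]=[CH2:4])=[CH2:3].Clc1ccccc1[CH:5]=[O:1]`

In the first molecule, C9 carries an acetyl group. It holds the methylene carbon C3 by a double bond and is joined to C6, which holds the methylene carbon C4 by a double bond. In the second molecule, the aldehyde carbon C5 bears a benzene ring with a chlorine in the ortho position, and the aldehyde oxygen is O1. The reaction as drawn is `CC(=O)[C:9]([CH:6]=[CH2:4])=[CH2:3].Clc1ccccc1[CH:5]=[O:1]>>CC(=O)[C:9]1=[CH:6][CH2:4][O:1][C@@H:5](c2ccccc2Cl)[CH2:3]1`.

As drawn, from left to right, this step is a hetero-Diels-Alder reaction of a diene with a heterodienophile.

Which bonds change? C3-C5 and C4-O1 form, and the drawn product holds a ring of six atoms. C9-C6 rises to a double bond, while C3-C9, C6-C4 and C5-O1 each drop to a single bond.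

How high should the climb be? The forecaster reasoned that the carbonyl group would be a poor two-atom partner because its pi bond is strong and polarized. It thought the acetyl group would lower the donor ability of the diene. It expected conjugation with the benzene ring to deactivate the aldehyde. It assumed that the diene would have to reach a less favourable coiled conformation.

What should the step release? The forecaster expected a net release of energy, since two pi bonds would be traded for two sigma bonds and a new ring. It expected less release than in an all-carbon case because the strong carbonyl pi bond would be sacrificed. It thought the acetyl group would keep its conjugation with the remaining alkene, which should help.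

So what is the barrier? The level is ωB97M-V/def2-TZVP//B3LYP-D3(BJ)/def2-SVP in the gas phase, the energies are given in electronic energy and a barrier is counted from the separated molecules, unless something else is named. The calculation finds an 18.5 kcal/mol barrier in electronic energy above the separated molecules at ωB97M-V/def2-TZVP//B3LYP-D3(BJ)/def2-SVP in the gas phase. The blind forecast of 27.0 kcal/mol for the barrier in electronic energy above the separated molecules at ωB97M-V/def2-TZVP//B3LYP-D3(BJ)/def2-SVP in the gas phase turned out 8.5 kcal/mol too high.

What happens to that figure as the kind of energy changes? Zero-point energy comes next, with a 20.2 kcal/mol barrier in electronic energy with zero-point energy above the separated molecules at ωB97M-V/def2-TZVP//B3LYP-D3(BJ)/def2-SVP in the gas phase.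

The enthalpy of activation is the difference in heat content between the saddle point and the separated molecules, with vibrational and thermal energy included. This kind of energy yields a 19.4 kcal/mol barrier in enthalpy above the separated molecules at ωB97M-V/def2-TZVP//B3LYP-D3(BJ)/def2-SVP in the gas phase.

Free energy in its harmonic form gives a 34.2 kcal/mol barrier in free energy (harmonic, 1 atm) above the separated molecules at ωB97M-V/def2-TZVP//B3LYP-D3(BJ)/def2-SVP in the gas phase. At B3LYP-D3(BJ)/def2-SVP in the gas phase, free energy (harmonic, 1 atm) in place of electronic energy raises the barrier, counted from the separated molecules, by 15.7 kcal/mol. Treating the low modes after Grimme yields a 35.1 kcal/mol barrier in free energy (low modes after Grimme, 1 atm) above the separated molecules at ωB97M-V/def2-TZVP//B3LYP-D3(BJ)/def2-SVP in the gas phase.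

What does the standard state do? The harmonic treatment now comes to a 32.3 kcal/mol barrier in free energy (harmonic, 1 M) above the separated molecules at ωB97M-V/def2-TZVP//B3LYP-D3(BJ)/def2-SVP in the gas phase. The series ends on a 33.2 kcal/mol barrier in free energy (low modes after Grimme, 1 M) above the separated molecules at ωB97M-V/def2-TZVP//B3LYP-D3(BJ)/def2-SVP in the gas phase.

Where does the step lead? The path shows a reaction energy of -13.8 kcal/mol in electronic energy between the minima at the two ends of the path at B3LYP-D3(BJ)/def2-SVP in the gas phase. The same path has a reaction energy of -17.4 kcal/mol in electronic energy between the minima at the two ends of the path at ωB97M-V/def2-TZVP//B3LYP-D3(BJ)/def2-SVP in the gas phase. The two sides have a reaction energy of -31.7 kcal/mol in electronic energy between the separate, relaxed molecules of the two sides at ωB97M-V/def2-TZVP//B3LYP-D3(BJ)/def2-SVP in the gas phase. The blind forecast of -17.0 kcal/mol for the reaction energy in electronic energy between the separate, relaxed molecules of the two sides at ωB97M-V/def2-TZVP//B3LYP-D3(BJ)/def2-SVP in the gas phase turned out 14.7 kcal/mol too high.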